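In `COc1ccc([C:7]2=[N:5][C@@H:6](C)[CH2:1]2)cc1>>COc1ccc([C:7](/[N:5]=[CH:6]/C)=[CH2:1])cc1`, the left-hand structure carries a para-methoxyphenyl group on C7, a methyl group and a hydrogen on C6, and two hydrogens on C1. Its ring has four members: C7 is double-bonded to N5, N5 is joined to C6, C6 is joined to C1, and C1 closes the ring back to C7. Nitrogen bears no substituent beyond these two ring carbons.

The step drawn here, read from left to right, is a four-electron ring opening of a 1-azetine.

Which bonds change? C1-C6 breaks, and the ring opens there. C1-C7 rises to a double bond, N5-C6 rises to a double bond, and C7-N5 drops to a single bond. The right-hand structure is an open chain: a terminal methylene C1 on C7, then N5, then C6 with its methyl group. The methoxyphenyl group stays on C7.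

Where do the structures come from? The saddle point and the minima on both sides were optimised at B3LYP-D3(BJ)/def2-SVP, and every other level here is a single point on those structures. Three things are open. How high is the barrier at the level of the optimisation? What does the dispersion term contribute to it? And what does each other level give for the barrier and for the reaction energy?

Start with the level of the optimisation. The level is B3LYP-D3(BJ)/def2-SVP in the gas phase and the energies are given in electronic energy, unless something else is named; a barrier is counted from the reactant at its lowest located minimum. The ring opening meets a barrier in electronic energy above the reactant at its lowest located minimum at B3LYP-D3(BJ)/def2-SVP in the gas phase that comes to 32.4 kcal/mol. The whole step comes with a -3.8 kcal/mol reaction energy in electronic energy between the separate, relaxed molecules of the two sides at B3LYP-D3(BJ)/def2-SVP in the gas phase.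

What is the share of the dispersion term? At B3LYP-D3(BJ)/def2-SVP, in electronic energy, the D3(BJ) dispersion term moves the barrier, counted from the reactant at its lowest located minimum, by 0.3 kcal/mol, which counts as about the same. With that term left out, the calculation has a barrier in electronic energy above the reactant at its lowest located minimum at B3LYP/def2-SVP//B3LYP-D3(BJ)/def2-SVP in the gas phase that comes to 32.7 kcal/mol. The whole step then comes with a -3.4 kcal/mol reaction energy in electronic energy between the separate, relaxed molecules of the two sides at B3LYP/def2-SVP//B3LYP-D3(BJ)/def2-SVP in the gas phase.

What does a second functional give on the same basis set? Single points yield a barrier in electronic energy above the reactant at its lowest located minimum at PBE0-D3(BJ)/def2-SVP//B3LYP-D3(BJ)/def2-SVP in the gas phase that comes to 35.5 kcal/mol. Set against B3LYP-D3(BJ)/def2-SVP, PBE0-D3(BJ)/def2-SVP//B3LYP-D3(BJ)/def2-SVP raises the barrier, counted from the reactant at its lowest located minimum, by 3.1 kcal/mol, both in electronic energy in the gas phase. For the whole step, the calculation has a 1.5 kcal/mol reaction energy in electronic energy between the separate, relaxed molecules of the two sides at PBE0-D3(BJ)/def2-SVP//B3LYP-D3(BJ)/def2-SVP in the gas phase.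

And that same functional on the other basis set? Here the ring opening meets a barrier in electronic energy above the reactant at its lowest located minimum at PBE0-D3(BJ)/def2-TZVP//B3LYP-D3(BJ)/def2-SVP in the gas phase that comes to 34.1 kcal/mol. Set against B3LYP-D3(BJ)/def2-SVP, PBE0-D3(BJ)/def2-TZVP//B3LYP-D3(BJ)/def2-SVP raises the barrier, counted from the reactant at its lowest located minimum, by 1.7 kcal/mol, both in electronic energy in the gas phase. The whole step comes with a 0.9 kcal/mol reaction energy in electronic energy between the separate, relaxed molecules of the two sides at PBE0-D3(BJ)/def2-TZVP//B3LYP-D3(BJ)/def2-SVP in the gas phase.

One more level remains, a third functional on that basis set. The ring opening now meets a barrier in electronic energy above the reactant at its lowest located minimum at ωB97M-V/def2-TZVP//B3LYP-D3(BJ)/def2-SVP in the gas phase that comes to 35.2 kcal/mol. The whole step comes with a 0.0 kcal/mol reaction energy in electronic energy between the separate, relaxed molecules of the two sides at ωB97M-V/def2-TZVP//B3LYP-D3(BJ)/def2-SVP in the gas phase. Set against B3LYP-D3(BJ)/def2-SVP, ωB97M-V/def2-TZVP//B3LYP-D3(BJ)/def2-SVP raises the barrier, counted from the reactant at its lowest located minimum, by 2.8 kcal/mol, both in electronic energy in the gas phase.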